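`C[C:5]([CH3:7])=[C:10](C)[CH-:4][N+:8]#[C:1]C#N`

A: One group changes, and it stands on C1. The cyano member carries a cyano group there, the cyclobutyl member a cyclobutyl group, and the rest of the skeleton is the same in both.

B: Draw me the step for each.

A: The cyano member runs `C[C:5]([CH3:7])=[C:10](C)[CH-:4][N+:8]#[C:1]C#N>>C[C:5](=[CH2:7])/[C:10](C)=[CH:4]\[N:8]=[CH:1]\C#N`, and the cyclobutyl member runs `C[C:5]([CH3:7])=[C:10](C)[CH-:4][N+:8]#[C:1]C1CCC1>>C[C:5](=[CH2:7])/[C:10](C)=[CH:4]\[N:8]=[CH:1]\C1CCC1`. H7 moves from C7 to C1: H7-C7 breaks and H7-C1 forms. Along the carbon chain, C7-C5 rises to a double bond, C5-C10 drops to a single bond and C10-C4 rises to a double bond; beyond it, N8-C1 drops from a triple to a double bond.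

B: The varied group then sits directly on an atom that gains a bond, and the hydrogen's other partner, C7, stands at the far end of the chain. What does the exchange do to the barrier? And does it touch the bond at C1 alone, or H7-C7 as well?

A: Take the energies on one footing: what follows is electronic energy at ωB97M-V/def2-TZVP on geometries from B3LYP-D3(BJ)/def2-SVP in the gas phase, with each barrier counted from the reactant at its lowest located minimum, wherever nothing else is named. In the calculation, going from the cyano member to the cyclobutyl member lowers the barrier in electronic energy above the reactant at its lowest located minimum at ωB97M-V/def2-TZVP//B3LYP-D3(BJ)/def2-SVP in the gas phase by 1.4 kcal/mol, from 16.6 kcal/mol to 15.2 kcal/mol.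

B: Now the transition states. C1 carries the group. The bond to ask about next is H7-C1, then H7-C7. How long is each?

A: In the optimised structures, H7-C1 at the transition state of the cyano member, 1.44 Å, is longer than H7-C7, 1.29 Å, and H7-C1 at the transition state of the cyclobutyl member, 1.45 Å, is longer than H7-C7, 1.29 Å.

B: The bond orders are of Wiberg's kind, in the IAO basis, at B3LYP-D3(BJ)/def2-SVP. How far has each of the two bonds come in the cyano member?

A: At the transition state of the cyano member, H7-C7 and H7-C1 are about equally far along.

B: And in the cyclobutyl member?

A: H7-C7 and H7-C1 are about equally far along at the transition state of the cyclobutyl member.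

B: Set side by side, what do the two saddle points show?

A: The two members are about the same in the H7-C1 distance, the H7-C7 distance, the share of its change in bond order that H7-C1 has made and the share of its change in bond order that H7-C7 has made, all at the transition state.

B: Where does each saddle point stand on its path?

A: The transition state is central in both members.

B: And where does the step end?

A: At the end of the path, the reaction energy in electronic energy between the reactant and the product, each at its lowest located minimum at ωB97M-V/def2-TZVP//B3LYP-D3(BJ)/def2-SVP in the gas phase for the cyclobutyl member, -26.8 kcal/mol, is lower than that for the cyano member, -24.3 kcal/mol.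

B: What do the barriers look like at the level used for the geometries?

A: There, the barrier in electronic energy above the reactant at its lowest located minimum at B3LYP-D3(BJ)/def2-SVP in the gas phase for the cyclobutyl member, 12.7 kcal/mol, is lower than that for the cyano member, 13.9 kcal/mol.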